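Which atoms change their bonds in this step, and what sits on them?

Start from what is drawn at and next to the reacting atoms: `C[C:9]#[N+:4][CH-:2]/[C:10](C)=[C:1](/c1ccncc1)[CH3:5]>>C/[CH:9]=[N:4]/[CH:2]=[C:10](/C)[C:1](c1ccncc1)=[CH2:5]`.

As drawn, from left to right, this step is a [1,6] shift of hydrogen from a methyl group, cis to the dipole on the far carbon of the vinyl group, to the nitrile carbon of a C-vinyl nitrile ylide, giving a 2-azatriene.

In the reactant, C9 carries a methyl group and a triple bond to N4, which bears the formal positive charge. N4 is bonded to C2, a carbon with one hydrogen and the formal negative charge. C2 is bonded to C10, which carries a methyl group of its own and a double bond to C1. C1 bears a pyridine ring, joined through the carbon opposite the ring nitrogen, and the methyl carbon C5, one of whose hydrogens is H5. H5 passes from C5 to C9: H5-C5 breaks and H5-C9 forms. Along the chain, C5-C1 rises to a double bond, C1-C10 drops to a single bond and C10-C2 rises to a double bond. In the product, C9 bears the former H5 and is double-bonded to N4, C5 is a methylene end, and neither N4 nor C2 carries a formal charge.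

Barriers are told in electronic energy, at B3LYP-D3(BJ)/def2-SVP; the geometries are those optimised in the gas phase, and a solvent model enters by single-point energies on them; barriers are heights above the reactant at its lowest located minimum.

The barrier of this step is 11.7 kcal/mol in the gas phase, 12.6 kcal/mol in a conductor-like polarizable continuum model of acetonitrile; that makes a shift of +0.9 kcal/mol.

In the class as counted, 166 steps, the shifts centre on a median of +1.2 kcal/mol, with eight of ten inside +0.8 kcal/mol to +1.5 kcal/mol; this step does not belong to those counted and lies within that span.

For a further step that belongs to this class, add 1.2 kcal/mol to its barrier in the gas phase to estimate the one in the conductor-like model of acetonitrile; the margin that goes with the estimate is 0.4 kcal/mol, the farthest that the span runs from its median; no error of a continuum model is in that margin, only the spread of the shift.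

This step's barrier by the rule is 11.7 kcal/mol plus 1.2 kcal/mol, which is 12.9 kcal/mol, while the conductor-like model of acetonitrile gives 12.6 kcal/mol, and that leaves 0.3 kcal/mol, inside the margin; the barrier in the gas phase, left as it is, lies 0.9 kcal/mol from the value computed in the conductor-like model of acetonitrile.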